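The question is how high the barrier of this step is, and which number "the barrier" stands for: `c12c(onc2[n:9]ccc1)NCC(Nc1c(C#N)c2CCCCc2s1)=O.Fc1ccc([CH2:6][Br:7])cc1>>c1cc2c(noc2NCC(Nc2sc3CCCCc3c2C#N)=O)[n+:9]([CH2:6]c2ccc(cc2)F)c1.[Br-:7]`. The substrate carries a fused bicycle, a six-membered ring with one nitrogen joined to a five-membered ring with adjacent oxygen and nitrogen. N9 is the nitrogen of the pyridine-type ring and bears no hydrogen. One of its ring neighbours is a carbon bearing hydrogen; the other is the fusion carbon that is also bonded to the nitrogen of the five-membered ring. In the fluorobenzyl bromide, C6 is a methylene carbon bonded to Br7 and to a benzene ring, with fluorine para to C6. Between the two sides, N9-C6 forms and C6-Br7 breaks, so that N9 carries a formal positive charge in the product and Br7 is a bromide ion. The change drawn is a substitution of halide by a pyridine-type nitrogen.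

How high is the barrier? In which kind of energy is it given, and from where is it counted? For the answer, the measure is gas-phase electronic energy, from the isolated molecules, save where noted. Both geometries and energies were taken from the neural network potential OrbMol v2. The step faces a 23.3 kcal/mol barrier in electronic energy above the separate molecules. The path began from one initial conformer.

Now the kind of energy. The treatment of low modes after Grimme gives each vibration an entropy between that of a harmonic oscillator and that of a free rotor, closer to the rotor the softer the vibration, while zero-point energy and enthalpy stay harmonic. The same saddle point also carries a 39.4 kcal/mol barrier in free energy (298 K and 1 atm, low modes treated after Grimme) above the separated molecules. The barrier measured from the isolated molecules goes up by 16.1 kcal/mol once free energy replaces electronic energy.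

Now the zero. The two molecules also form a pair, and that pair offers a second zero. The step then has a 34.5 kcal/mol barrier in electronic energy above the complex of the two partners. The electronic barrier is 11.2 kcal/mol higher from the complex of the two partners than from the isolated molecules. Its counterpart is a 35.2 kcal/mol barrier in free energy above the two partners' complex. The potential aims to copy ωB97M-V/def2-TZVPD.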